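`FC(F)[CH2:5][OH:3].C/[N:9]=[CH:4]/C1OCCO1`

A difluoromethyl group sits on C5 of the alcohol `FC(F)[CH2:5][OH:3]`, and C5 also bears O3 and H5, with H3 on O3. In the imine `C/[N:9]=[CH:4]/C1OCCO1`, N9 carries a methyl group and C4 carries a dioxolane ring. The reaction as drawn is `FC(F)[CH2:5][OH:3].C/[N:9]=[CH:4]/C1OCCO1>>FC(F)[CH:5]=[O:3].C[NH:9][CH2:4]C1OCCO1`.

As drawn, from left to right, this step is an uncatalysed transfer of two hydrogens from an alcohol to an imine. H5 leaves C5 for C4, and H3 leaves O3 for N9. Two bonds form, H5-C4 and H3-N9, and two break, H5-C5 and O3-H3. C5-O3 rises to a double bond and C4-N9 drops to a single bond.

From the structures one would expect the difluoromethyl group to make H5 a poor hydride donor and H3 more acidic. The forecaster reasoned that this transfer would have to break a strong carbon-hydrogen bond and pay for charge separation, so it expected a high barrier. The forecaster argued that an acidic proton would meet a basic nitrogen, so H3 should settle on N9 while H5 was still bound to C5. The path should then look like two stages through one transition state. The forecaster judged the hydride shift the hard part and the reaction close to thermoneutral, so the transition state should sit near the middle of the path.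

The setting, unless another is named: electronic energy, B3LYP-D3(BJ)/def2-SVP, the gas phase, with a barrier measured from the complex of the two partners. By bond order is meant the Wiberg bond order in the IAO basis. Look at H3 between O3 and N9, and at H5 between C5 and C4: the point at 23% of the stretch of the path in which the bonds change has an electronic energy at B3LYP-D3(BJ)/def2-SVP in the gas phase of 25.0 kcal/mol above the complex of the two partners, with 1.69 Å for H5-C4 (bond order 0.13), 1.39 Å for H3-N9 (0.29), 1.14 Å for H5-C5 (0.79), 1.08 Å for O3-H3 (0.59).

Where on this stretch does the transition state lie? 41% of the stretch of the path in which the bonds change lies before the transition state. The blind forecast that the transition state would be central holds: at the transition state the four forming and breaking bonds stand, on average, at 51% of their change in bond order; under 40% counts as early and over 60% as late, so it is central; the per cent of the stretch measures something else, the place on the way.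

How high does the transition state stand? The calculation finds a barrier of 38.8 kcal/mol at ωB97M-V/def2-TZVP//B3LYP-D3(BJ)/def2-SVP in the gas phase, in electronic energy, above the complex of the two partners. The path itself has a barrier of 32.5 kcal/mol at B3LYP-D3(BJ)/def2-SVP in the gas phase, in electronic energy, above the complex of the two partners. The blind forecast of 36.0 kcal/mol for the barrier in electronic energy above the complex of the two partners at B3LYP-D3(BJ)/def2-SVP in the gas phase lies 3.5 kcal/mol over the calculated value.

Do the bonds change together or one after the other? H3-N9 reaches half of its change at 34% of the stretch of the path in which the bonds change, and H5-C4 reaches half of its change at 50% of that stretch. At the transition state, H3-N9 is further along than H5-C4. On the sequence, the blind forecast that H3-N9 would change before H5-C4 along the path has the numbers leaning in its favour: they put H3-N9 ahead, though not by enough on every measure for a firm call. As to the shape of the path, the forecast that the path would run in two stages does not hold: the path has a single stage.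

What remains of the old bonds to H5 and H3? Turn back to these two hydrogens: the point at 99% of the stretch of the path in which the bonds change has an electronic energy at B3LYP-D3(BJ)/def2-SVP in the gas phase of 13.9 kcal/mol above the complex of the two partners, with 1.13 Å for H5-C4 (bond order 0.85), 1.02 Å for H3-N9 (0.86), 1.93 Å for H5-C5 (0.06), 1.85 Å for O3-H3 (0.04).

At 99% of that stretch the path is not yet at its end: the energy there lies 5.9 kcal/mol above the minimum at the product end of the path. The step comes with an 8.0 kcal/mol reaction energy at B3LYP-D3(BJ)/def2-SVP in the gas phase, in electronic energy, between the minima at the two ends of the path.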